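`C[c:5]1[n:6][n:3](C(F)(F)F)[c:7](=O)[o:4]1`

The bonds to break, C5-O4 and N3-C7, stand in the labelled reaction `C[c:5]1[n:6][n:3](C(F)(F)F)[c:7](=O)[o:4]1>>C[C:5]#[N+:6][N-:3]C(F)(F)F.O=[C:7]=[O:4]`. As drawn, from left to right, this step is a loss of carbon dioxide from a 1,3,4-oxadiazol-2(3H)-one to a nitrile imine. The reactant is a five-membered ring, read round as C5, N6, N3, C7 and O4. C5 carries a methyl group, N3 a trifluoromethyl group and C7 an exocyclic carbonyl oxygen. The two bonds that break both lie in this ring, and between them they cut out the three atoms C7, O4 and the carbonyl oxygen. These three atoms make up the carbon dioxide `O=[C:7]=[O:4]`, in which C7 is bonded to two oxygen atoms and C7-O4 rises to a double bond. The remaining atoms make up the open chain `C[C:5]#[N+:6][N-:3]C(F)(F)F`, which runs from the methyl carbon through C5 and N6 to N3 and on to the trifluoromethyl carbon. In this chain C5-N6 is drawn as a triple bond. N6 bears a positive formal charge and N3 a negative formal charge, and the two cancel in a neutral molecule. C5 has two neighbours here, the methyl carbon and N6. No structure was relaxed in a solvent model: each such model acts on the gas-phase geometries as they are; a barrier is counted from the reactant at its lowest located minimum; every barrier here is an electronic energy at B3LYP-D3(BJ)/def2-SVP. In a conductor-like polarizable continuum model of acetonitrile this step's barrier is 46.9 kcal/mol; in the SMD (solvation model based on density) continuum model of acetonitrile it is 46.8 kcal/mol, a shift of -0.1 kcal/mol with the change of model. Across the 111 steps counted in this class, the median shift of the barrier is +0.5 kcal/mol; eight of ten lie between +0.2 kcal/mol and +0.8 kcal/mol; this step belongs to those counted and lies below that span. Turning to a further step of this class, its barrier in the conductor-like model of acetonitrile plus 0.5 kcal/mol stands for the one in the SMD model of acetonitrile, plus or minus 0.3 kcal/mol (so far does the span reach from its median); no error of a continuum model is in that margin, only the spread of the shift; at 0.3 kcal/mol the margin is over half of the median's 0.5 kcal/mol: the rule says which way the barrier shifts rather than how far. Carried out on this step, the rule gives 46.9 kcal/mol plus 0.5 kcal/mol, that is 47.4 kcal/mol; computed in the SMD model of acetonitrile, the barrier is 46.8 kcal/mol, and that leaves 0.6 kcal/mol, outside the margin; had nothing been added, only 0.1 kcal/mol would lie between the two: this step is served better without the rule.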